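Look at the reactant before anything else: `[H]/N=[C:1](\[C:3](C)=[N:4]/[H])[CH2:6]C`. You see two imine groups joined carbon to carbon. C1 carries the ethyl group, whose methylene carbon is C6. C3 carries a methyl group and is double-bonded to N4, and each nitrogen holds one hydrogen.

Which bonds change in each channel? In channel 3, `[H]/N=[C:1](\[C:3](C)=[N:4]/[H])[CH2:6]C>>[H]/N=[C:1]1\[NH:4][C:3]1(C)[CH2:6]C`, the bond C6-C3 forms, the bond C1-N4 forms, and the bond C6-C1 breaks. The product `[H]/N=[C:1]1\[NH:4][C:3]1(C)[CH2:6]C` holds a three-membered ring made of C1, C3 and N4, with the other imine outside the ring. Channel 1 changes the very same bonds; its product is drawn with a defined stereocentre at C3, `[H]/N=C1\N[C@@]1(C)CC`. In both, the reacting atoms form a ring of four atoms at the saddle point. Channel 2 is a fragmentation, `[H]/N=[C:1](\[C:3](C)=[N:4]/[H])[CH2:6]C>>C[CH:6]=[C:1]=N.C[C:3]#[N:4].[H][H]`. There the bond H4-H6 forms, while C6-H6, C1-C3 and N4-H4 are each lost, and the reacting atoms form a ring of six atoms. Three molecules stand on the product side.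

What would one expect from the structures alone? The forecaster reasoned that all three barriers should be large. It reasoned that channels 1 and 3 are one transformation with mirror-related transition states, which should be nearly equal in energy. The forecaster mistakenly thought that the approach of the ethyl group in channel 1 would be slightly more open (handedness alone cannot change the crowding), so it expected channel 1 marginally below channel 3. For channel 2 the forecaster argued that four bonds would have to change at once, and that the new bond between the two hydrogens should repay its cost only late. The forecaster judged that the nitrile product would help the transition state too little, so channel 2 should come out on top.

Now to the saddle points. A word on the measure: bond orders are Wiberg bond orders in the IAO basis, at B3LYP-D3(BJ)/def2-SVP on the data set's geometries. For channel 3 the calculation gives this spread over the ring of four: C6-C1 stands at 72% of its change in bond order at the transition state of channel 3, C6-C3 stands at 49% of its change in bond order, and C1-N4 stands at 20% of its change in bond order. And its twin? In channel 1, C6-C1 stands at 70% of its change in bond order at the transition state of channel 1, C6-C3 stands at 49% of its change in bond order, and C1-N4 stands at 21% of its change in bond order. On where these saddle points stand: the transition state of channel 3 is central, and the transition state of channel 1 is central. How does the fragmentation look? The calculation finds that the four forming and breaking bonds have made 66% of their change in bond order on average at the transition state of channel 2, and the transition state of channel 2 is late. Set side by side, the three come out in rising order of the synchronicity at the transition state: channel 3, 0.71, and channel 1, 0.73, about the same; channel 2, 0.95.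

How high are the barriers? A convention comes before the numbers: unless something else is named, an energy here is an electronic energy at B3LYP-D3/TZVP in the gas phase, and a barrier is counted from the reactant as the data set optimised it on its own. The energies are the RGD1 data set's own, at B3LYP-D3/TZVP; the set assigned each saddle point to its reaction with a trained classifier and reports no path followed from any of them at a DFT level; bond orders and charges are ours, at B3LYP-D3(BJ)/def2-SVP on the data set's geometries. On the ranking, the blind forecast that the barriers would rise in the order channel 1, channel 3 and channel 2 holds as far as the calculation tells them apart: in rising order of the barrier in electronic energy at B3LYP-D3/TZVP in the gas phase (above the reactant as the data set optimised it on its own): channel 3, 82.5 kcal/mol, and channel 1, 82.7 kcal/mol, about the same; channel 2, 92.4 kcal/mol. For the two ring closures the calculation gives that the barrier in electronic energy at B3LYP-D3/TZVP in the gas phase (above the reactant as the data set optimised it on its own) of channel 3 and that of channel 1 lie 0.2 kcal/mol apart, which counts as about the same. These channels are the same reaction, which gives both enantiomers from this achiral reactant, so the gap can only come from the conformers computed. Against the fragmentation, the barrier in electronic energy at B3LYP-D3/TZVP in the gas phase (above the reactant as the data set optimised it on its own) of channel 3 lies 9.9 kcal/mol below that of channel 2. The product sides, as the calculation has them, stand in rising order of the reaction energy in electronic energy at B3LYP-D3/TZVP in the gas phase (between the molecules of the two sides, each as the data set optimised it on its own): channel 1, 22.7 kcal/mol, and channel 3, 22.7 kcal/mol, about the same; channel 2, 44.4 kcal/mol. Which of the two ring closures has the edge? The calculation says that channel 3 and channel 1 lie too close to name a winner.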